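What barrier and what transition state belong to the transfer of two hydrogens in `[H]/[N:1]=[C:9](\N)ON.[NH2:4][NH2:6]>>NO[CH:9](N)[NH2:1].[H]/[N:4]=[N:6]/[H]`?

The forecaster could see the two structures, the bonds that change, the level, the medium and the question; the numbers of the calculation stayed hidden from it. Partner A is `[NH2:4][NH2:6]`, which bears H6, H4, N4 and N6, and partner B is `[H]/[N:1]=[C:9](\N)ON`, which bears N1 and C9. In partner B, C9 carries an amino group and an aminooxy group and is doubly bonded to N1, which bears one hydrogen. In partner A, N4 and N6 each carry two hydrogens. H4 travels from N4 to N1 and H6 travels from N6 to C9: C9-H6 and N1-H4 form, while N6-H6 and N4-H4 break. C9-N1 drops to a single bond and N6-N4 rises to a double bond. The reacting atoms make up a ring of six atoms at the transition state.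

The forecaster reasoned that N1 would be the basic end of the double bond because of its lone pair. It reasoned that H4 would therefore move like a proton and would stand roughly midway between N4 and N1, slightly toward the product side. The forecaster guessed a length for N1-H4 and a length for N4-H4 from that picture. The forecaster reasoned that the amino and aminooxy groups on C9 would push electron density into the double bond and make C9 a poor acceptor of a hydride. It reasoned that partner A would be a reluctant donor because a new nitrogen-nitrogen double bond would recover little energy. The forecaster inferred a figure for the barrier from these two costs. The forecaster judged the reaction to be close to thermoneutral, so the transition state should sit near the middle of the path.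

Now to the calculation, taking the path, the barrier, the lengths, the partners and the bonds in turn. The path runs in one stage, and its saddle point carries a single imaginary frequency of 1242i cm-1. Energies are given in electronic energy at ωB97M-V/def2-TZVP//B3LYP-D3(BJ)/def2-SVP in the gas phase, unless something else is named, and a barrier is counted from the complex of the two partners. The answer starts from a 39.5 kcal/mol barrier in electronic energy above the complex of the two partners at B3LYP-D3(BJ)/def2-SVP in the gas phase. Beside it stands a 51.0 kcal/mol barrier in electronic energy above the complex of the two partners at M06-2X/def2-TZVP//B3LYP-D3(BJ)/def2-SVP in the gas phase. The reference figure is a 51.4 kcal/mol barrier in electronic energy above the complex of the two partners at ωB97M-V/def2-TZVP//B3LYP-D3(BJ)/def2-SVP in the gas phase. The blind forecast of 38.0 kcal/mol for the barrier in electronic energy above the complex of the two partners at ωB97M-V/def2-TZVP//B3LYP-D3(BJ)/def2-SVP in the gas phase was 13.4 kcal/mol too low. Between the two ends of the step lies a reaction energy of 4.9 kcal/mol in electronic energy between the minima at the two ends of the path at ωB97M-V/def2-TZVP//B3LYP-D3(BJ)/def2-SVP in the gas phase. At this level and between these minima, the reaction is more uphill than the forecaster's guess of close to thermoneutral.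

Next come the lengths around H4. The optimised structures have N1-H4 measuring 1.03 Å at the product end of the path and N1-H4 measuring 1.17 Å at the transition state. The forecast of 1.25 Å for N1-H4 was 0.08 Å too long, which counts as a hit. The other side of H4 has N4-H4 measuring 1.03 Å at the reactant end of the path and N4-H4 measuring 1.42 Å at the transition state. The forecast of 1.30 Å for N4-H4 was 0.12 Å too short. Around H6 the optimised saddle point has N6-H6 measuring 1.20 Å and C9-H6 measuring 1.51 Å. The end of the path then has C9-H6 measuring 1.12 Å at the product end of the path.

What does it cost to bend the two partners into that geometry? The electronic distortion energy of partner B at B3LYP-D3(BJ)/def2-SVP in the gas phase, 36.5 kcal/mol, is smaller than that of partner A, 50.2 kcal/mol. Set against this stands an electronic interaction energy of -43.1 kcal/mol between the two distorted partners at the transition state at B3LYP-D3(BJ)/def2-SVP in the gas phase.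

The charges are IAO charges and the bond orders are of Wiberg's kind, in the IAO basis, at B3LYP-D3(BJ)/def2-SVP. Which way does charge move between the partners? The gap from the HOMO of partner B to the LUMO of partner A at B3LYP-D3(BJ)/def2-SVP, 8.1 eV, is larger than the gap from the HOMO of partner A to the LUMO of partner B at B3LYP-D3(BJ)/def2-SVP, 6.9 eV, and partner A has given up 0.14 e of charge at the transition state.

What remains is the state of each bond at the saddle point. Bond by bond, the bond order of C9-H6 at the transition state, 0.31, is smaller than that of N1-H4, 0.58, and the bond order of N6-H6 at the transition state, 0.60, is larger than that of N4-H4, 0.34. The two bonds between heavy atoms show an N6-N4 bond order of 1.35 at the transition state and a C9-N1 bond order of 1.31. Around H4, N1-H4 has made 66% of its change in bond order, and N4-H4 has made 66% of its change in bond order. Around H6, C9-H6 has made 34% of its change in bond order, and N6-H6 has made 36% of its change in bond order. The four bonds share a synchronicity of 0.79 at the transition state. The four forming and breaking bonds have made 51% of their change in bond order on average at the transition state. On the place of the saddle point along the path, the blind forecast that the transition state would be central holds: the transition state is central.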